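`[CH2:5]=[NH+:7][CH2-:8].C[C:2]#[C:1]c1c(F)c(F)c(F)c(F)c1F`

The ring we draw on the board has five atoms: C5, N7 and C8 from `C=[NH+][CH2-]`, and C2 and C1 from the triple bond of `CC#Cc1c(F)c(F)c(F)c(F)c1F`. Written out for the pentafluorophenyl member, the reaction is `[CH2:5]=[NH+:7][CH2-:8].C[C:2]#[C:1]c1c(F)c(F)c(F)c(F)c1F>>C[C:2]1=[C:1](c2c(F)c(F)c(F)c(F)c2F)[CH2:8][NH:7][CH2:5]1`. Two bonds form, C5-C2 and C8-C1, and the ring closes through them. C5-N7 drops to a single bond, and C2-C1 drops to a double bond.

Now we change one thing. The pentafluorophenyl group on C1 gives way to the 4-bromophenyl group, which brings us to `C[C:2]#[C:1]c1ccc(Br)cc1`, and everything else stays as drawn. The group sits directly on a reacting atom: C1 is the carbon that takes on the new bond C8-C1. C2, with its methyl group, stands next to it.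

What does this one swap do to the barrier? And what does it alter at the saddle point? Let us settle our terms before we look at any energy: unless the sentence names something else, read every energy as electronic energy at ωB97M-V/def2-TZVP on geometries from B3LYP-D3(BJ)/def2-SVP in the gas phase and every barrier as measured from the complex of the two partners. In the calculation, going from the pentafluorophenyl member to the 4-bromophenyl member raises the barrier in electronic energy above the complex of the two partners at ωB97M-V/def2-TZVP//B3LYP-D3(BJ)/def2-SVP in the gas phase by 1.3 kcal/mol, from 4.3 kcal/mol to 5.6 kcal/mol.

Let us turn to the saddle points themselves, and agree on terms once more: by bond order is meant the Wiberg bond order in the IAO basis, by charge the IAO charge, at B3LYP-D3(BJ)/def2-SVP. For these two structures, the transition state is early in both members. We take the bonds one at a time. How far has C8-C1 come, the new bond on the carbon that carries the group? How far has C5-C2 come, on the neighbouring carbon? And how evenly do the two change? Set side by side, the two members are about the same in the mean share of their change in bond order that the two forming bonds have made, the charge on C5, the charge on C8, the charge on C1 and the synchronicity, all at the transition state.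

That leaves C2, the carbon next to the group. On this atom, the charge on C2 at the transition state of the pentafluorophenyl member, -0.02 e, is more positive than that at the transition state of the 4-bromophenyl member, -0.05 e.

Where does each path end? Each closes a five-membered ring with the group on C1, as `CC1=C(c2c(F)c(F)c(F)c(F)c2F)CNC1` and `CC1=C(c2ccc(Br)cc2)CNC1`. For the whole step, the reaction energy in electronic energy between the minima at the two ends of the path at ωB97M-V/def2-TZVP//B3LYP-D3(BJ)/def2-SVP in the gas phase for the pentafluorophenyl member, -83.1 kcal/mol, and that for the 4-bromophenyl member, -82.2 kcal/mol, are about the same.

One pair of barriers remains for the board. The calculation has a barrier for the pentafluorophenyl member of 3.1 kcal/mol in electronic energy above the complex of the two partners at B3LYP-D3(BJ)/def2-SVP in the gas phase. Beside it stands a barrier for the 4-bromophenyl member of 4.3 kcal/mol in electronic energy above the complex of the two partners at B3LYP-D3(BJ)/def2-SVP in the gas phase.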